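One bond has to be made and two have to be broken in the step `CC(N)[CH2:5][NH:2][CH:1](C)[CH:3](C)C>>C[C@H](N)/[CH:5]=[NH+:2]/[CH-:1]C.C[CH2:3]C`: C3-H5 forms, while C1-C3 and C5-H5 break. By its class are meant the steps of two public data sets, computed anew, that share its pattern of bonds formed, broken and changed in order between the same elements. The reactant `CC(N)[CH2:5][NH:2][CH:1](C)[CH:3](C)C` is an uncharged, open-chain diamine with one primary and one secondary amino group. Its secondary nitrogen, N2, carries one hydrogen and is bonded to two carbons, C5 and C1. C5 is a methylene carbon that holds H5 and a second hydrogen, and its remaining bond goes to a carbon bearing a methyl group and the primary amino group. C1 carries one hydrogen and one methyl group, and it is bonded to C3. C3 carries one hydrogen and two methyl groups. The atoms C5, N2, C1 and C3 therefore make up a chain, with H5 attached at the C5 end. In this step H5 leaves C5 and arrives at C3, and C3 departs from C1 with its two methyl groups. At the transition state the reacting atoms C1, N2, C5, H5 and C3 form a ring of five atoms. Two molecules result. One is propane, `C[CH2:3]C`, whose new bond is C3-H5, and its C3 now bears two methyl groups and two hydrogens. The other, `C[CH-:1]/[NH+:2]=[CH:5]/[C@H](C)N`, is drawn with a positive charge on N2 and a negative charge on C1. In it C5-N2 rises to a double bond, and C5 now bears a single hydrogen. C1-N2 is drawn as a single bond on both sides of the reaction. Geometries from B3LYP-D3(BJ)/def2-SVP; on them electronic energies in the gas phase, barriers from the minimum at the reactant end of the path. From M06-2X/def2-TZVP to ωB97M-V/def2-TZVP this step's barrier goes from 83.6 kcal/mol to 84.3 kcal/mol: by +0.7 kcal/mol. In its class, 79 steps computed alike, the same change comes to +0.4 kcal/mol in the median and to between -0.1 kcal/mol and +0.8 kcal/mol in eight of ten: this step lies inside that span. Between M06-2X/def2-TZVP and ωB97M-V/def2-TZVP the class's median move is small, +0.4 kcal/mol: on a next step of this class computed alike it is the allowance that counts: 0.5 kcal/mol around the barrier at M06-2X/def2-TZVP with the median added, as in eight of ten or more of these steps. On this step itself 83.6 kcal/mol with the median added gives 84.0 kcal/mol, 0.3 kcal/mol from the 84.3 kcal/mol at ωB97M-V/def2-TZVP: within that allowance; without the median added the miss is 0.7 kcal/mol; this step is one of the 79 steps counted.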